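Here is our step on the board: `CC/[N:6]=[N+:2](\C)[N-:5]C(C)=O.Cl[C:8]#[CH:7]>>CC[N:6]1[N:2](C)[N:5](C(C)=O)[CH:7]=[C:8]1Cl`. Look at what sits on the reacting atoms. N6 carries an ethyl group, N5 carries an acetyl group and the formal negative charge, and the central N2, with its methyl group, holds the formal positive charge. On the alkyne, C8 bears the chlorine and C7 a hydrogen. Two bonds form, N6-C8 and N5-C7, while N6-N2 drops to a single bond and C7-C8 drops from a triple to a double bond. The product is a ring of five atoms. The step drawn here, read from left to right, is a 1,3-dipolar cycloaddition of an azimine to an alkyne.

How high is the climb to the saddle point between these two ends? And what does "the barrier" stand for once we change the kind of energy, the level or the medium? We need a convention before we can talk: unless something else is named, an energy here is an electronic energy at ωB97M-V/def2-TZVP on geometries from B3LYP-D3(BJ)/def2-SVP in the gas phase, and a barrier is counted from the separated molecules. Our reference number is a barrier of 11.7 kcal/mol in electronic energy above the separated molecules at ωB97M-V/def2-TZVP//B3LYP-D3(BJ)/def2-SVP in the gas phase.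

Let us walk along the kinds of energy, starting from this bare electronic value. The vibrations enter next, and we write down a barrier of 12.9 kcal/mol in electronic energy with zero-point energy above the separated molecules at ωB97M-V/def2-TZVP//B3LYP-D3(BJ)/def2-SVP in the gas phase. Moving on to enthalpy, we reach a barrier of 12.1 kcal/mol in enthalpy above the separated molecules at ωB97M-V/def2-TZVP//B3LYP-D3(BJ)/def2-SVP in the gas phase. The free energy of activation is the free-energy difference between the saddle point and the separated reactants at a chosen temperature and standard state, with the motion along the reaction path left out of the saddle point's vibrations. On the board that becomes a barrier of 24.7 kcal/mol in free energy (harmonic, 1 atm) above the separated molecules at ωB97M-V/def2-TZVP//B3LYP-D3(BJ)/def2-SVP in the gas phase. Changing how the low modes are handled, we write a barrier of 24.8 kcal/mol in free energy (low modes after Grimme, 1 atm) above the separated molecules at ωB97M-V/def2-TZVP//B3LYP-D3(BJ)/def2-SVP in the gas phase. The standard state is the last switch on this line. The harmonic treatment now gives a barrier of 22.8 kcal/mol in free energy (harmonic, 1 M) above the separated molecules at ωB97M-V/def2-TZVP//B3LYP-D3(BJ)/def2-SVP in the gas phase, and the low-mode treatment gives a barrier of 22.9 kcal/mol in free energy (low modes after Grimme, 1 M) above the separated molecules at ωB97M-V/def2-TZVP//B3LYP-D3(BJ)/def2-SVP in the gas phase.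

Now we hold the geometries still and swap the electronic method. On the geometries optimised at B3LYP-D3(BJ)/def2-SVP, the saddle point's and those of the minima on both sides, the barrier in electronic energy above the separated molecules in the gas phase comes to 5.6 kcal/mol at B3LYP-D3(BJ)/def2-SVP, 13.2 kcal/mol at M06-2X/def2-TZVP, 5.0 kcal/mol at PBE0-D3(BJ)/def2-SVP, 9.8 kcal/mol at PBE0-D3(BJ)/def2-TZVP and 11.7 kcal/mol at ωB97M-V/def2-TZVP. We take the comparisons one by one. Set against B3LYP-D3(BJ)/def2-SVP, PBE0-D3(BJ)/def2-SVP//B3LYP-D3(BJ)/def2-SVP moves the barrier, counted from the separated molecules, by 0.6 kcal/mol, which counts as about the same, both in electronic energy in the gas phase. Next, set against B3LYP-D3(BJ)/def2-SVP, PBE0-D3(BJ)/def2-TZVP//B3LYP-D3(BJ)/def2-SVP raises the barrier, counted from the separated molecules, by 4.2 kcal/mol, both in electronic energy in the gas phase. And for the remaining functional, set against B3LYP-D3(BJ)/def2-SVP, M06-2X/def2-TZVP//B3LYP-D3(BJ)/def2-SVP raises the barrier, counted from the separated molecules, by 7.6 kcal/mol, both in electronic energy in the gas phase.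

The last thing we vary is the surrounding continuum. Going from the gas phase to a conductor-like polarizable continuum model of acetonitrile at B3LYP-D3(BJ)/def2-SVP, in electronic energy, raises the barrier, counted from the separated molecules, by 3.0 kcal/mol, and going from the gas phase to the SMD (solvation model based on density) continuum model of acetonitrile at B3LYP-D3(BJ)/def2-SVP, in electronic energy, raises the barrier, counted from the separated molecules, by 1.6 kcal/mol. Going from the gas phase to a conductor-like polarizable continuum model of toluene at B3LYP-D3(BJ)/def2-SVP, in electronic energy, raises the barrier, counted from the separated molecules, by 1.7 kcal/mol, and going from the gas phase to the SMD (solvation model based on density) continuum model of toluene at B3LYP-D3(BJ)/def2-SVP, in electronic energy, moves the barrier, counted from the separated molecules, by 0.1 kcal/mol, which counts as about the same.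

Where does the step lead? The step shows a -64.9 kcal/mol reaction energy in electronic energy between the minima at the two ends of the path at B3LYP-D3(BJ)/def2-SVP in the gas phase. The ring closure brings a -65.2 kcal/mol reaction energy in electronic energy between the minima at the two ends of the path at ωB97M-V/def2-TZVP//B3LYP-D3(BJ)/def2-SVP in the gas phase.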